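In `O=[C:3]=[CH:2]Cl.ClC=[C:5]=[O:4]>>O=[C:3]1[C@@H:2](Cl)/[C:5](=C/Cl)[O:4]1` the bonds to be made are C2-C5 and C3-O4, and C2-C3 and C5-O4 each drop to a single bond. As drawn, from left to right, this step is a [2+2] cycloaddition of two ketenes to a 4-alkylidene beta-lactone (the diketene type).

Both reactants are one and the same molecule, `O=C=CCl`, a ketene whose terminal carbon carries a chlorine atom and a hydrogen atom. The labels tell the two copies apart by the atoms that each brings to the reaction. The copy drawn as `O=[C:3]=[CH:2]Cl` contributes its terminal carbon C2, which bears the chlorine and the hydrogen, and its central carbon C3, which is doubly bonded to C2 on one side and to an unlabelled oxygen on the other. The copy drawn as `ClC=[C:5]=[O:4]` contributes its central carbon C5 and its oxygen O4, joined by a double bond; its chlorine-bearing terminal carbon carries no label. One copy reacts across C2-C3, the other across C5-O4. The double bond from C3 to the unlabelled oxygen and the double bond from C5 to the unlabelled carbon stay as drawn.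

The product, `O=[C:3]1[C@@H:2](Cl)/[C:5](=C/Cl)[O:4]1`, contains a new four-membered ring made of C2, C3, O4 and C5, with O4 as its one oxygen atom. In this ring C3 is a carbonyl carbon bonded to O4, and C5 bears an exocyclic double bond to the chlorine-bearing carbon. C2 now holds four different substituents, the hydrogen, the chlorine, C3 and C5, and is a stereocentre, drawn with one configuration.

Counted from the separated molecules: electronic energies, gas phase, geometries from B3LYP-D3(BJ)/def2-SVP throughout. This step's barrier reads 10.8 kcal/mol at B3LYP-D3(BJ)/def2-SVP and 13.2 kcal/mol at ωB97M-V/def2-TZVP, a move by +2.4 kcal/mol. The 266 steps of its class computed alike show +2.4 kcal/mol in the median for that change, eight of ten between +0.7 kcal/mol and +3.4 kcal/mol: this step lies inside that span. A next step of this class computed alike: its barrier at B3LYP-D3(BJ)/def2-SVP plus the class's median, give or take 1.7 kcal/mol, is what to expect at ωB97M-V/def2-TZVP: it held in eight of ten or more of these steps. Held against this step: the sum, 13.2 kcal/mol, lies 0.0 kcal/mol from the barrier at ωB97M-V/def2-TZVP, 13.2 kcal/mol: inside the allowance.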